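The question: which bonds change between the labelled atoms of `c1ccc([CH:3]=[N+:5]=[N-:8])cc1.COC[CH:2]=[CH2:4]>>COC[C@@H:2]1[C@H:3](c2ccccc2)[N:5]=[N:8][CH2:4]1`, and what barrier does this step have?

The step drawn here, read from left to right, is a 1,3-dipolar cycloaddition of a diazo compound to an alkene.

At the saddle point the reacting atoms C3, N5, N8, C4 and C2 form a ring of five atoms, and every bond that changes lies in that ring. The first molecule is phenyldiazomethane. Its carbon C3 carries a phenyl group and one hydrogen, and the chain of C3, N5 and N8 is drawn with two double bonds, a formal positive charge on the central N5 and a formal negative charge on the terminal N8. The second molecule is allyl methyl ether, which has a terminal alkene. C4 is its methylene end, with two hydrogens, and C2 carries one hydrogen and the methoxymethyl group, whose ether oxygen stands one methylene carbon away from C2.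

The carbon end of the diazo chain pairs with the substituted alkene carbon: C3-C2 forms. The nitrogen end pairs with the methylene end: N8-C4 forms. C3-N5 drops to a single bond, and C2-C4 drops to a single bond. Between N5 and N8 the drawing shows a double bond on both sides of the arrow. The bonds inside the phenyl group and the methoxymethyl group are the same on both sides of the arrow, and every hydrogen stays on its carbon.

The product holds a new five-membered ring, with C3 bearing the phenyl group, C2 the methoxymethyl group, C4 two hydrogens, and N5 and N8 neutral; C2 and C3 are drawn as stereocentres.

B3LYP-D3(BJ)/def2-SVP for energies, geometries and harmonic frequencies alike, ideal gases at 298.15 K and 1 atm each; in this class two molecules meet at the saddle point, and barriers count from the separated molecules.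

From electronic to Gibbs free energy a barrier adds three changes: zero-point energy, thermal enthalpy, and entropy times minus the temperature.

12.3 kcal/mol in electronic energy, 27.0 kcal/mol in free energy: a correction of +14.7 kcal/mol.

Two molecules become one unit at the saddle point, so free motion turns into vibration: the entropy term alone comes to +13.7 kcal/mol.

Over 641 counted reactions of the class: a median of +14.4 kcal/mol, +13.4 kcal/mol to +15.5 kcal/mol for four in five; here it lies inside that range.

Among these reactions a correction of +14.4 kcal/mol brought the electronic barrier to the one in free energy, within a margin of 1.1 kcal/mol, in at least four cases in five.

Here: 26.7 kcal/mol by the sum, 27.0 kcal/mol by the calculation: 0.3 kcal/mol apart, inside the margin.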